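In the reaction `C/[N+:6]([O-:8])=[CH:1]/C1CC1.C1CC1[N:5]=[CH2:2]>>C[N:6]1[O:8][N:5](C2CC2)[CH2:2][C@@H:1]1C1CC1`, the nitrone carbon C1 carries a cyclopropyl group and one hydrogen, while its neighbour N6 carries a methyl group and the oxygen O8. N6 bears the formal positive charge and O8 the formal negative charge. In the imine partner, the methylene end C2 is doubly bonded to N5, and N5 carries the second cyclopropyl group. Two bonds form, C1-C2 and O8-N5. C1-N6 drops to a single bond, and C2-N5 drops to a single bond. The product holds a five-membered ring. The step drawn here, read from left to right, is a 1,3-dipolar cycloaddition of a nitrone to an imine. This way round is one of two ways in which these two partners could add; calculation alone does not settle which way such partners take in an experiment. The saddle point treated here has the exo shape.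

How high does this saddle point stand, what does the word barrier stand for, and from which starting point is it counted? Where does the step lead? For the count that opens the discussion, unless something else is named, an energy here is an electronic energy at ωB97M-V/def2-TZVP on geometries from B3LYP-D3(BJ)/def2-SVP in the gas phase and a barrier is counted from the separated molecules. The saddle point carries a 22.6 kcal/mol barrier in electronic energy above the separated molecules at ωB97M-V/def2-TZVP//B3LYP-D3(BJ)/def2-SVP in the gas phase.

Zero-point energy is the vibrational energy that a molecule retains even in its lowest vibrational state. Adding this term gives a 24.1 kcal/mol barrier in electronic energy with zero-point energy above the separated molecules at ωB97M-V/def2-TZVP//B3LYP-D3(BJ)/def2-SVP in the gas phase. Enthalpy is the next kind of energy, with a 23.4 kcal/mol barrier in enthalpy above the separated molecules at ωB97M-V/def2-TZVP//B3LYP-D3(BJ)/def2-SVP in the gas phase. The step to free energy brings a 37.3 kcal/mol barrier in free energy (harmonic, 1 atm) above the separated molecules at ωB97M-V/def2-TZVP//B3LYP-D3(BJ)/def2-SVP in the gas phase. The treatment of the low modes comes next, and the calculation arrives at a 37.7 kcal/mol barrier in free energy (low modes after Grimme, 1 atm) above the separated molecules at ωB97M-V/def2-TZVP//B3LYP-D3(BJ)/def2-SVP in the gas phase. A change of standard state leads to a 35.4 kcal/mol barrier in free energy (harmonic, 1 M) above the separated molecules at ωB97M-V/def2-TZVP//B3LYP-D3(BJ)/def2-SVP in the gas phase and, with the other treatment of the low modes, to a 35.8 kcal/mol barrier in free energy (low modes after Grimme, 1 M) above the separated molecules at ωB97M-V/def2-TZVP//B3LYP-D3(BJ)/def2-SVP in the gas phase.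

All of these count from the two molecules at infinite separation. The two partners also form a complex, which offers a second starting point. The same saddle point then carries a 29.0 kcal/mol barrier in electronic energy above the complex of the two partners at ωB97M-V/def2-TZVP//B3LYP-D3(BJ)/def2-SVP in the gas phase. The free-energy counterpart is a 31.3 kcal/mol barrier in free energy (low modes after Grimme, 1 atm) above the complex of the two partners at ωB97M-V/def2-TZVP//B3LYP-D3(BJ)/def2-SVP in the gas phase.

How far apart do the two starting points lie? Counted from the complex of the two partners the barrier in electronic energy at B3LYP-D3(BJ)/def2-SVP in the gas phase is 9.5 kcal/mol higher than counted from the separated molecules. Keep basis-set superposition in mind: with a double-zeta basis, partners that sit close use each other's basis functions, so the complex and the saddle point both come out a few kcal/mol too low relative to the separated molecules.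

Now the far end of the path. The step has a 6.0 kcal/mol reaction energy in electronic energy between the minima at the two ends of the path at ωB97M-V/def2-TZVP//B3LYP-D3(BJ)/def2-SVP in the gas phase. The step shows a 13.7 kcal/mol reaction energy in electronic energy between the minima at the two ends of the path at B3LYP-D3(BJ)/def2-SVP in the gas phase.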